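Let us start with what you can read straight off the drawings. One partner is `C/[N+:2]([CH2-:4])=[CH:9]/C#N`. Its nitrogen N2 carries a formal positive charge and a methyl group, and it sits between two carbons. C4 is a bare methylene end with a formal negative charge. C9 is drawn with a double bond to N2 and holds a cyano group. The other partner is `CN(C)[CH:6]=[CH2:8]`. Here C6 bears a dimethylamino group, and C8 is an unsubstituted methylene end, joined to C6 by a double bond.

Now look at the product, `CN(C)[C@@H:6]1[CH2:4][N:2](C)[C@@H:9](C#N)[CH2:8]1`. What has been made? A ring of five atoms, with one nitrogen and four carbons in it. Follow it round and you pass N2, C4, C6, C8 and C9. Two bonds are new. C9-C8 forms, linking the carbon with the cyano group to the methylene end of the alkene. C4-C6 forms, linking the methylene end of the charged partner to the carbon with the dimethylamino group. Inside the alkene, C8-C6 drops to a single bond, and so does N2-C9 in the other partner. The formal charges on N2 and C4 are gone in the product. The calculated transition state has the endo shape.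

That leaves you with questions the drawings cannot settle. Where on the path does the transition state lie? How long are the two new bonds there? How high is the barrier? And do the two new bonds change together or one after the other?

Two conventions come before any number. On energies: unless something else is named, an energy here is an electronic energy at B3LYP-D3(BJ)/def2-SVP in the gas phase, and a barrier is counted from the complex of the two partners. On the electronic bookkeeping: by bond order is meant the Wiberg bond order in the IAO basis, by charge the IAO charge.

Now walk along the path from the reactant end, and keep your eyes on the two gaps, C9 to C8 and C4 to C6. Stop at the top of the energy profile and look at both distances side by side. In the calculation, at 46% of the stretch of the path in which the bonds change the electronic energy at B3LYP-D3(BJ)/def2-SVP in the gas phase is 14.9 kcal/mol above the complex of the two partners, with C9-C8 at 2.32 Å (bond order 0.34), C4-C6 at 2.32 Å (0.35). What is the barrier, then? The path itself shows a barrier in electronic energy above the complex of the two partners at B3LYP-D3(BJ)/def2-SVP in the gas phase that comes to 14.9 kcal/mol. A single-point energy on the same geometries yields a barrier in electronic energy above the complex of the two partners at ωB97M-V/def2-TZVP//B3LYP-D3(BJ)/def2-SVP in the gas phase that comes to 16.6 kcal/mol.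

Next, go on toward the product end of the stretch. What is there to look at? Again the same two carbon-carbon contacts, which are now closing the ring, and the energy relative to the complex. The computed path shows that at 98% of the stretch of the path in which the bonds change the electronic energy at B3LYP-D3(BJ)/def2-SVP in the gas phase is 22.3 kcal/mol below the complex of the two partners, with C9-C8 at 1.69 Å (bond order 0.90), C4-C6 at 1.70 Å (0.90).

One question is still open, the one on the order of the two new bonds. You have one substituent on each side, the cyano group on C9 and the dimethylamino group on C6, and each new bond involves exactly one of these two substituted carbons. Does either bond go before the other? Followed over the whole stretch, along the path C4-C6 and C9-C8 change together.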